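`COc1ccccc1[S:3]C.C[C:5](=[O:9])[O:2][OH:4]`

The sulfur atom S3 of `COc1ccccc1[S:3]C` carries two groups as drawn: a methyl group and a benzene ring, and the ring carbon next to the one bound to S3 bears a methoxy group. The partner is `C[C:5](=[O:9])[O:2][OH:4]`, in which O4 carries H4 and is bound to O2, while O2 is bound to C5, the carbon that also holds a methyl group and, by a double bond, O9. The products are `COc1ccccc1[S@:3](C)=[O:4]` and `C[C:5](=[O:2])[OH:9]`. Set side by side, the two halves of the reaction show that O4 has passed to sulfur and H4 has passed to O9. Two bonds form, S3-O4 and H4-O9, and two break, O4-H4 and O4-O2. In the same step O2-C5 rises to a double bond and C5-O9 drops to a single bond.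

The saddle point of this step and the minima on both sides were optimised at B3LYP-D3(BJ)/def2-SVP, and each further level named below is a single point on those geometries. How high is the barrier at the geometry's own level, and how large is the reaction energy? By how much does each number differ at the other levels?

For what follows, the level is B3LYP-D3(BJ)/def2-SVP in the gas phase and the energies are given in electronic energy, unless something else is named; a barrier is counted from the separated molecules. The oxygen transfer from O2 to S3 has a barrier of 2.6 kcal/mol in electronic energy above the separated molecules at B3LYP-D3(BJ)/def2-SVP in the gas phase. The reaction itself has a -31.4 kcal/mol reaction energy in electronic energy between the separate, relaxed molecules of the two sides at B3LYP-D3(BJ)/def2-SVP in the gas phase.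

Next comes B3LYP-D3(BJ)/def2-TZVP, which keeps the functional of the geometry's level and has another basis set. The oxygen transfer here shows a barrier of 3.3 kcal/mol in electronic energy above the separated molecules at B3LYP-D3(BJ)/def2-TZVP//B3LYP-D3(BJ)/def2-SVP in the gas phase. For the reaction the calculation gives a -44.6 kcal/mol reaction energy in electronic energy between the separate, relaxed molecules of the two sides at B3LYP-D3(BJ)/def2-TZVP//B3LYP-D3(BJ)/def2-SVP in the gas phase. Set against B3LYP-D3(BJ)/def2-SVP, B3LYP-D3(BJ)/def2-TZVP//B3LYP-D3(BJ)/def2-SVP moves the barrier, counted from the separated molecules, by 0.6 kcal/mol, which counts as about the same, both in electronic energy in the gas phase.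

Then comes M06-2X/def2-TZVP, which shares that basis set and has another functional. The oxygen transfer here carries a barrier of 17.3 kcal/mol in electronic energy above the separated molecules at M06-2X/def2-TZVP//B3LYP-D3(BJ)/def2-SVP in the gas phase. The reaction has a -43.7 kcal/mol reaction energy in electronic energy between the separate, relaxed molecules of the two sides at M06-2X/def2-TZVP//B3LYP-D3(BJ)/def2-SVP in the gas phase. Set against B3LYP-D3(BJ)/def2-SVP, M06-2X/def2-TZVP//B3LYP-D3(BJ)/def2-SVP raises the barrier, counted from the separated molecules, by 14.6 kcal/mol, both in electronic energy in the gas phase. Outside that comparison, ωB97M-V/def2-TZVP, which benchmarks usually find more accurate, gives this step a barrier of 13.9 kcal/mol on the same geometries.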